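Reading the groups off `CC(=O)[N-:4][N+:9](C)=[CH2:5].CS[C:3]#[CH:7]>>CS[C:3]1=[CH:7][N:4](C(C)=O)[N:9](C)[CH2:5]1`: an acetyl group sits on N4, a methyl group on N9, a methylthio group on C3, and C7 carries one hydrogen at the end of the alkyne.

As drawn, from left to right, this step is a 1,3-dipolar cycloaddition of an azomethine imine to an alkyne.

Left-hand partner, `[CH2:5]=[N+:9](C)[N-:4]C(C)=O`: a three-atom chain C5, N9, N4, with a double bond between the methylene end C5 and N9, a formal positive charge on N9 and a formal negative charge on N4. Its partner is `[CH:7]#[C:3]SC`, with C3 and C7 joined by the triple bond. Two bonds form: C5-C3 joins the methylene end to the sulfur-bearing alkyne carbon, and N4-C7 joins the anionic nitrogen to the terminal alkyne carbon. C5-N9 drops to a single bond. C3-C7 drops to a double bond. The product, `CS[C:3]1=[CH:7][N:4](C(C)=O)[N:9](C)[CH2:5]1`, is a neutral five-membered ring with N4 and N9 bonded to each other, and no formal charge remains on either nitrogen.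

Every barrier is taken from the separated molecules; every structure stays as optimised in the gas phase; a solvent model changes the energy alone; the barriers told here are electronic energies, all at B3LYP-D3(BJ)/def2-SVP. This step has a barrier of 4.9 kcal/mol in the gas phase and one of 6.4 kcal/mol in a conductor-like polarizable continuum model of toluene: the change of medium shifts the barrier by +1.5 kcal/mol. With 187 steps of this class counted, the barrier shifts by a median of +1.7 kcal/mol, in eight of ten steps by +1.0 kcal/mol to +3.0 kcal/mol; this step belongs to those counted and lies within that span. As for a further step of this class, add 1.7 kcal/mol to its barrier in the gas phase to estimate the one in the conductor-like model of toluene; that estimate has a margin of 1.3 kcal/mol, the farthest that the span runs from its median; the margin speaks of the shift alone and leaves open whether the continuum model is right; more than half of the median shift is margin here (1.3 kcal/mol of 1.7 kcal/mol): the direction carries to a further step, the size much less so. For the step at hand, 4.9 kcal/mol plus 1.7 kcal/mol gives 6.6 kcal/mol; the barrier computed in the conductor-like model of toluene is 6.4 kcal/mol, a distance of 0.2 kcal/mol, inside the margin; the barrier in the gas phase, left as it is, lies 1.5 kcal/mol from the value computed in the conductor-like model of toluene.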